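`[CH2:3]=[CH:1][CH:5]=[CH2:2].C[N:6]=[O:8]>>C[N:6]1[CH2:3][CH:1]=[CH:5][CH2:2][O:8]1`

`Cl/[CH:2]=[CH:5]/[CH:1]=[CH2:3].C[N:6]=[O:8]>>C[N:6]1[CH2:3][CH:1]=[CH:5][C@@H:2](Cl)[O:8]1`

As drawn, from left to right, either reaction is a hetero-Diels-Alder reaction of a diene with a heterodienophile.

The single change between the two structures is the group on C2: the hydrogen member has a hydrogen atom there, the chloro member a chlorine atom. The diene of the hydrogen member is butadiene, and that of the chloro member is a chlorobutadiene with the chlorine on a terminal carbon. The partner in both is nitrosomethane, with a methyl group on N6 and a double bond from N6 to O8. In both reactions two bonds form: C3-N6 joins the methylene end of the diene to the nitrogen, and C2-O8 joins the opposite end to the oxygen. No bond is drawn as breaking outright: C3-C1, C5-C2 and N6-O8 each drop to a single bond, and C1-C5 rises to a double bond. The changed group sits directly on C2, an atom that gains a bond. Each product is a six-membered ring of N6, C3, C1, C5, C2 and O8; in that of the chloro member, the chlorine stays on C2, beside O8.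

Gaps of 1.0 kcal/mol or less are left uncalled; the barriers are given at B3LYP-D3(BJ)/def2-SVP, in the gas phase, all of them; a barrier means, for both members, the height above the separated molecules; no structure is optimised anew for the other kind of energy: geometries and harmonic frequencies are those of B3LYP-D3(BJ)/def2-SVP; zero-point-corrected means that the zero-point energy of the harmonic vibrations is added to the electronic energy. In electronic energy one finds a barrier of 4.5 kcal/mol for the hydrogen member and of 3.6 kcal/mol for the chloro member: 0.9 kcal/mol apart, and so too close to call. The barriers in the zero-point-corrected energy are 7.2 kcal/mol for the hydrogen member and 6.1 kcal/mol for the chloro member, a gap of 1.1 kcal/mol with the chloro member as the lower. The hydrogen member's barrier moves by +2.7 kcal/mol from electronic energy to the zero-point-corrected energy, the chloro member's by +2.5 kcal/mol; the chloro member's barrier less the hydrogen member's makes a gap of -0.9 kcal/mol before the change and of -1.1 kcal/mol after, a move of 0.2 kcal/mol. With 509 pairs of 516 reactions of this class counted, the same change of the kind of energy moves a barrier by 2.1 kcal/mol in the median and a pair's gap by 0.2 kcal/mol, sizes without sign; eight of ten gaps move by 0.4 kcal/mol or less; 357 of the pairs have a gap that is called in electronic energy: in the zero-point-corrected energy the order is kept in 344 of these, turned round in none and too close to call in 13; the count takes in this pair too. Turning to a further pair of the class, the gap in the zero-point-corrected energy is usually found within 0.4 kcal/mol of the gap in electronic energy; the barriers themselves move at least twice as far: 2.1 kcal/mol in the median against 0.2 kcal/mol; none of these numbers says how accurate the harmonic treatment is. For this pair the gap's move is 0.2 kcal/mol: within the 0.4 kcal/mol that covers eight cases of ten; the order of the two is too close to call in electronic energy and called in the zero-point-corrected energy, with the chloro member the lower.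

How often such an estimate holds was counted on some computed cases of the class; for further cases it may hold less often.

The electronic barriers are better taken from ωB97M-V/def2-TZVP, which on the same geometries gives 13.8 kcal/mol for the hydrogen member and 13.2 kcal/mol for the chloro member.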